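What does the barrier of this step amount to, and how does its value depend on the kind of energy and the level of theory?

In `CC(=O)N[c:7]1o[cH:1][cH:8][cH:3]1.FC(F)[CH:9]=[O:6]>>CC(=O)N[C@@:7]12O[C@@H:1]([CH:8]=[CH:3]1)[C@@H:9](C(F)F)[O:6]2`, C7 of the five-membered ring carries the acetamido group through its nitrogen and is bonded to the ring oxygen, while C1, on the other side of that oxygen, carries only hydrogen. In the aldehyde, C9 carries the difluoromethyl group and is double-bonded to O6. Two new bonds are needed: C1-C9 forms between two carbons, and C7-O6 forms between the ring carbon and the carbonyl oxygen. C9-O6 drops to a single bond, C1-C8 and C3-C7 drop to single bonds, and C8-C3 rises to a double bond. At the transition state the reacting atoms form a ring of six atoms, and the arrangement is endo with respect to the difluoromethyl group.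

The step drawn here, read from left to right, is a hetero-Diels-Alder reaction of a diene with a heterodienophile.

The forecaster reasoned that the acetamido group on C7 pushed electron density into the ring. It reasoned that the difluoromethyl group made C9 very electrophilic. With such a pairing the orbital gap should be small, and the barrier should lie below that of an unactivated cycloaddition of this ring. For the energy of reaction, the forecaster argued that the ring's special stabilisation and a strong carbonyl pi bond were both given up, and that only a mild release of energy would remain. It expected the nitrogen and two oxygens on the new centre at C7 to offset part of that cost.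

Turning to numbers, unless the sentence names something else, read every energy as electronic energy at ωB97M-V/def2-TZVP on geometries from B3LYP-D3(BJ)/def2-SVP in the gas phase and every barrier as measured from the separated molecules. The calculation gives a 10.1 kcal/mol barrier at ωB97M-V/def2-TZVP//B3LYP-D3(BJ)/def2-SVP in the gas phase, in electronic energy, above the separated molecules. The blind forecast of 19.0 kcal/mol for the barrier in electronic energy above the separated molecules at ωB97M-V/def2-TZVP//B3LYP-D3(BJ)/def2-SVP in the gas phase turned out 8.9 kcal/mol too high.

Zero-point energy is the energy of vibration that a molecule retains even in its lowest vibrational state. With that term included, the step has an 11.9 kcal/mol barrier at ωB97M-V/def2-TZVP//B3LYP-D3(BJ)/def2-SVP in the gas phase, in electronic energy with zero-point energy, above the separated molecules. Enthalpy comes next, with a 10.9 kcal/mol barrier at ωB97M-V/def2-TZVP//B3LYP-D3(BJ)/def2-SVP in the gas phase, in enthalpy, above the separated molecules. Free energy follows, and here the step has a 26.1 kcal/mol barrier at ωB97M-V/def2-TZVP//B3LYP-D3(BJ)/def2-SVP in the gas phase, in free energy (harmonic, 1 atm), above the separated molecules. A separate treatment of the low modes yields a 26.3 kcal/mol barrier at ωB97M-V/def2-TZVP//B3LYP-D3(BJ)/def2-SVP in the gas phase, in free energy (low modes after Grimme, 1 atm), above the separated molecules. Changing the standard state gives a 24.2 kcal/mol barrier at ωB97M-V/def2-TZVP//B3LYP-D3(BJ)/def2-SVP in the gas phase, in free energy (harmonic, 1 M), above the separated molecules. With the low-mode treatment, the same change gives a 24.4 kcal/mol barrier at ωB97M-V/def2-TZVP//B3LYP-D3(BJ)/def2-SVP in the gas phase, in free energy (low modes after Grimme, 1 M), above the separated molecules.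

The level of theory is the remaining question. Level after level on the same structures (the saddle point and the minima on both sides, from B3LYP-D3(BJ)/def2-SVP), the barrier in electronic energy above the separated molecules in the gas phase reads 8.2 kcal/mol at B3LYP-D3(BJ)/def2-SVP, 8.0 kcal/mol at M06-2X/6-31G(d), 7.5 kcal/mol at PBE0-D3(BJ)/def2-TZVP, 13.0 kcal/mol at ωB97X-D/def2-TZVP and 10.1 kcal/mol at ωB97M-V/def2-TZVP. Set against the geometry's own level, from B3LYP-D3(BJ)/def2-SVP to M06-2X/6-31G(d)//B3LYP-D3(BJ)/def2-SVP the barrier, counted from the separated molecules, moves by 0.2 kcal/mol: the two values count as about the same; both barriers are in electronic energy in the gas phase. In the second comparison, from B3LYP-D3(BJ)/def2-SVP to PBE0-D3(BJ)/def2-TZVP//B3LYP-D3(BJ)/def2-SVP the barrier, counted from the separated molecules, moves by 0.7 kcal/mol: the two values count as about the same; both barriers are in electronic energy in the gas phase. In the third comparison, from B3LYP-D3(BJ)/def2-SVP to ωB97X-D/def2-TZVP//B3LYP-D3(BJ)/def2-SVP the barrier, counted from the separated molecules, rises by 4.8 kcal/mol; both barriers are in electronic energy in the gas phase.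

The step leads to `CC(=O)N[C@]12C=C[C@H](O1)[C@@H](C(F)F)O2`. The path has a reaction energy of -2.2 kcal/mol at ωB97M-V/def2-TZVP//B3LYP-D3(BJ)/def2-SVP in the gas phase, in electronic energy, between the minima at the two ends of the path. The same path has a reaction energy of 4.5 kcal/mol at B3LYP-D3(BJ)/def2-SVP in the gas phase, in electronic energy, between the minima at the two ends of the path. The calculation also finds a reaction energy of -8.1 kcal/mol at ωB97M-V/def2-TZVP//B3LYP-D3(BJ)/def2-SVP in the gas phase, in electronic energy, between the separate, relaxed molecules of the two sides. The blind forecast of -9.0 kcal/mol for the reaction energy in electronic energy between the separate, relaxed molecules of the two sides at ωB97M-V/def2-TZVP//B3LYP-D3(BJ)/def2-SVP in the gas phase turned out 0.9 kcal/mol too low, which counts as a hit.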